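Bonds in play across `c1ccc(C/[CH:8]=[CH:3]/[O:4][CH2:2][C:9]#[CH:6])cc1>>c1ccc(C[C@H:8]([CH:6]=[C:9]=[CH2:2])[CH:3]=[O:4])cc1`: C8-C6 forms, O4-C2 breaks. As drawn, from left to right, this step is a propargyl Claisen-type [3,3]-sigmatropic rearrangement to an allene. Left side, one molecule: an enol ether with a propargyl arm on oxygen. O4 bridges C3, a vinyl carbon, and C2, the methylene carbon of the propargyl arm. The other vinyl carbon, C8, carries the benzyl group, and the double bond between C8 and C3 is drawn with that benzyl group and O4 trans. The alkyne runs from C9 to C6, with C6 as its terminal carbon, bearing one hydrogen. Six atoms take part, in a row on the left: C8, C3, O4, C2, C9, C6. C8 and C6 are the two ends of that row. Along the row, C3-O4 rises to a double bond, C8-C3 drops to a single bond, C2-C9 rises to a double bond, and C9-C6 drops from a triple to a double bond. Right side, again one molecule: an aldehyde and an allene, both attached to C8. C3 is now the aldehyde carbon and O4 its oxygen. In the allene, C6 is the carbon bonded to C8, C9 is the central carbon, and C2 is the terminal methylene. C8 is a stereocentre on the product side, drawn with one configuration. In this class one molecule becomes another; a single level serves throughout, B3LYP-D3(BJ)/def2-SVP in the gas phase, for geometries and harmonic frequencies too; each reaction energy is the difference between the reactant and the product, each at its lowest located minimum: what the product side has, less what the reactant side has. This step has an electronic reaction energy of -24.1 kcal/mol; with zero-point energy it stands at -24.9 kcal/mol: a correction of -0.8 kcal/mol. Every vibration keeps some energy even at absolute zero, its zero-point energy; no molecule is gained or lost here, so the correction reflects stiffer or softer vibrations, not more or fewer of them. Over 14,077 computed steps of every class in which one molecule becomes another (up to 26 non-hydrogen atoms), the middle one of the corrections is 0.0 kcal/mol; four in five stay between -0.9 kcal/mol and +1.8 kcal/mol; a step of an unknown class can go by its electronic reaction energy alone, give or take 1.8 kcal/mol. Set apart as this class, 197 counted steps show a median correction of -0.9 kcal/mol, with -1.2 kcal/mol to -0.3 kcal/mol for four in five; the step told here stands inside that range. The class's rule gives a further step's reaction energy with zero-point energy as its electronic reaction energy less 0.9 kcal/mol, give or take 0.6 kcal/mol (how far that range reaches from its median); such a margin covers the correction alone and says nothing of how accurate either reaction energy is. This step by the coarser rule: -24.1 kcal/mol unchanged, against -24.9 kcal/mol from the calculation, a gap of 0.8 kcal/mol, inside that rule's margin of 1.8 kcal/mol. With the class known, -24.1 kcal/mol less 0.9 kcal/mol comes to -25.0 kcal/mol, which leaves 0.1 kcal/mol to the computed -24.9 kcal/mol, inside the class's margin of 0.6 kcal/mol; the nearer estimate is the class's.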